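`O=c1o[cH:1][cH:5][cH:6][cH:9]1.CC(=O)N(C)[CH:2]=[CH2:4]`

Bonds to make here are C9-C2 and C1-C4, and the drawing to read them off is `O=c1o[cH:1][cH:5][cH:6][cH:9]1.CC(=O)N(C)[CH:2]=[CH2:4]>>CC(=O)N(C)[C@@H:2]1[C@H:9]2C(=O)O[C@H:1]([CH:5]=[CH:6]2)[CH2:4]1`. As drawn, from left to right, this step is a Diels-Alder reaction of a 2-pyrone with an alkene. Left side, first partner: the pyrone, a six-membered ring of one oxygen and five carbons, with a carbonyl oxygen on the ring carbon next to the ring oxygen. Left side, second partner: an acetamide whose nitrogen carries a methyl group and a vinyl group, with C2 and C4 as the vinyl carbons. Right side: one bicyclic lactone. C9-C2 joins the pyrone carbon next to the carbonyl carbon to the vinyl carbon on nitrogen. C1-C4 joins the pyrone carbon on the ring oxygen to the methylene end of the vinyl group. Nothing is drawn as breaking outright; the other changes are changes of bond order. C2-C4 drops to a single bond, C5-C1 and C9-C6 each drop to a single bond, and C6-C5 rises to a double bond. The new carbocycle has six members: C1, C5, C6, C9, C2 and C4. C1 and C9 are its bridgeheads, with the lactone's oxygen and carbonyl carbon as a two-atom bridge between them. On the left side C1, C9 and C2 each carry one hydrogen and C4 carries two. In the product C1, C2 and C9 are drawn as stereocentres. Throughout this class two molecules become one; each reaction energy is the difference between the separate, relaxed molecules of the two sides: what the product side has, less what the reactant side has; a single level serves throughout, B3LYP-D3(BJ)/def2-SVP in the gas phase, for geometries and harmonic frequencies too; free energies are for ideal gases at 298.15 K, each species at 1 atm. This step's reaction energy is -18.8 kcal/mol in electronic energy and -0.8 kcal/mol in free energy: a correction of +18.0 kcal/mol. By itself the entropy term is +14.7 kcal/mol: of two molecules' translation and rotation only one molecule's is left in the product; beside the entropy term stands +3.3 kcal/mol of zero-point energy and thermal enthalpy. Whatever the class, over 22,021 computed steps in which two molecules become one, the largest with 28 non-hydrogen atoms, the correction has a median of +18.1 kcal/mol, and four in five lie between +16.1 kcal/mol and +19.7 kcal/mol; for a step whose class is not counted, that gives: electronic reaction energy plus 18.1 kcal/mol, margin 2.0 kcal/mol. The margin is too narrow for some kinds of joining, though, whose correction is only about 15 kcal/mol. In this class by itself 317 steps are counted: a median correction of +18.8 kcal/mol, with four in five from +18.1 kcal/mol to +19.5 kcal/mol; this step lies under that range. With the class known, add 18.8 kcal/mol to a further step's electronic reaction energy to get the one in free energy, with a margin of 0.7 kcal/mol (how far that range reaches from its median); it is the correction's spread that the margin measures: how accurate the reaction energy is at this level is another matter. Here the rule by the count of molecules yields -0.7 kcal/mol and the calculation -0.8 kcal/mol: a gap of 0.1 kcal/mol, inside that rule's margin of 2.0 kcal/mol. By the class's median, -18.8 kcal/mol plus 18.8 kcal/mol, the estimate for this step is 0.0 kcal/mol: a gap of 0.8 kcal/mol to the computed -0.8 kcal/mol, outside the class's margin of 0.7 kcal/mol; of the two the rule by the count of molecules lands nearer.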